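`COc1ccccc1[C:3]1=[CH:7][O:4][C:8]1(C)C>>COc1ccccc1[C:3]([CH:7]=[O:4])=[C:8](C)C`

`C[C:8]1(C)[O:4][CH:7]=[C:3]1C(=O)C(F)(F)F>>C[C:8](C)=[C:3](C(=O)C(F)(F)F)[CH:7]=[O:4]`

Each of the two reactions drawn here, read from left to right, is a four-electron ring opening of a 2H-oxete.

Same in both: the reactant is a four-membered ring of three carbons and one oxygen, with one double bond in the ring and two methyl groups on the saturated ring carbon. By the labels, C3 and C7 carry the ring double bond, C7 bears one hydrogen and is joined to O4, O4 is joined to C8, and C8, which holds the two methyl groups, is bonded to C3. Nothing forms as drawn; O4-C8 breaks and the ring opens. O4-C7 rises to a double bond, C3-C8 rises to a double bond and C7-C3 drops to a single bond in the same step. Each product is an open chain: C7 is now an aldehyde carbon attached to C3, and C3 is double-bonded to C8, which keeps its two methyl groups. The one group that differs sits on C3, itself a reacting atom. The 2-methoxyphenyl member has a 2-methoxyphenyl group there, attached through a phenyl ring carbon. The trifluoroacetyl member has a trifluoroacetyl group there, attached through its carbonyl carbon. That group stays on C3 in the product, its own bonds unchanged as drawn.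

The barriers are given in electronic energy, in the gas phase; both levels use one set of geometries, optimised at B3LYP-D3(BJ)/def2-SVP; a gap is called only where it is larger than 1.0 kcal/mol; the two barriers have the same kind of zero: the reactant at its lowest located minimum.

At B3LYP-D3(BJ)/def2-SVP one finds a barrier of 24.1 kcal/mol for the 2-methoxyphenyl member and of 18.9 kcal/mol for the trifluoroacetyl member: the trifluoroacetyl member has the lower barrier, by 5.2 kcal/mol.

At ωB97M-V/def2-TZVP, the 2-methoxyphenyl member has a barrier of 28.4 kcal/mol and the trifluoroacetyl member one of 22.4 kcal/mol: the trifluoroacetyl member has the lower barrier, by 6.0 kcal/mol.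

The 2-methoxyphenyl member's barrier moves by +4.3 kcal/mol from B3LYP-D3(BJ)/def2-SVP to ωB97M-V/def2-TZVP, the trifluoroacetyl member's by +3.5 kcal/mol; the trifluoroacetyl member's barrier less the 2-methoxyphenyl member's makes a gap of -5.2 kcal/mol before the change and of -6.0 kcal/mol after, a move of 0.8 kcal/mol.

Over 368 counted pairs, made of 264 reactions of this class, by size, the median move is 3.5 kcal/mol for a barrier and 0.3 kcal/mol for a gap, and eight gaps of ten move by 1.5 kcal/mol or less; among the 296 pairs with a called gap at B3LYP-D3(BJ)/def2-SVP the order is the same at ωB97M-V/def2-TZVP for 279, the other way round for none and too close to call for 17; this pair is among those counted.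

Should a further pair of this class come up, what the gap is at B3LYP-D3(BJ)/def2-SVP serves as the estimate at ωB97M-V/def2-TZVP, and eight of ten stay within 1.5 kcal/mol of that; against a gap's 0.3 kcal/mol, a barrier's own median move is 3.5 kcal/mol: twice as much or more; none of these numbers says how accurate either level is.

With 0.8 kcal/mol, the move of this pair's gap lies within the allowance of 1.5 kcal/mol; and the order stands: the lower barrier is the trifluoroacetyl member's at B3LYP-D3(BJ)/def2-SVP and at ωB97M-V/def2-TZVP.

How often such an estimate holds was counted on some computed cases of the class; for further cases it may hold less often.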